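In the step `C[C@@:5]1(C=O)[CH2:6][C:1](=O)[O:8]1>>C[C:5](C=O)=[CH2:6].O=[C:1]=[O:8]`, which bonds change between which atoms, what stands at those atoms, and what is the height of the barrier?

C5 carries a methyl group and a formyl group, and its two remaining bonds run to C6 and O8, which leaves it with no hydrogen and makes it a stereocentre as drawn. C6 is a methylene group joined to C5 and to C1. C1 is a carbonyl carbon: it carries a doubly bonded oxygen and has single bonds to C6 and O8. O8 is the ring oxygen, with single bonds to C1 and C5 and nothing else on it. These four atoms make up the four-membered ring of `C[C@@:5]1(C=O)[CH2:6][C:1](=O)[O:8]1`. As drawn, from left to right, this step is a loss of carbon dioxide from a beta-lactone ([2+2] cycloreversion to an alkene).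

The ring is opened at two of its bonds: C6-C1 breaks, and C5-O8 breaks. The other two ring bonds stay in place and change their order: C6-C5 rises to a double bond, and O8-C1 rises to a double bond. The methyl group and the formyl group stay on C5, the methylene group keeps its two hydrogens, and the carbonyl oxygen stays on C1. One molecule on the left gives two on the right. In `C[C:5](C=O)=[CH2:6]`, C5 now bears a carbon-carbon double bond to a methylene end, with the formyl group directly on that double bond, and it is a stereocentre no more. In `O=[C:1]=[O:8]`, C1 now bears two double bonds to oxygen, one of them to O8.

Both barriers are electronic energies in the gas phase, counted from the reactant at its lowest located minimum, on geometries from B3LYP-D3(BJ)/def2-SVP. 35.5 kcal/mol at B3LYP-D3(BJ)/def2-SVP, 41.8 kcal/mol at ωB97M-V/def2-TZVP: this step's barrier moves by +6.3 kcal/mol between the two. The 166 steps of its class computed alike show +6.4 kcal/mol in the median for that change, eight of ten between +4.3 kcal/mol and +8.0 kcal/mol: this step lies inside that span. Add the class's median to a barrier at B3LYP-D3(BJ)/def2-SVP: in eight of ten or more of these steps the sum lay within 2.1 kcal/mol of the barrier at ωB97M-V/def2-TZVP; on a next step of the class allow for as much. Held against this step: the sum, 41.9 kcal/mol, lies 0.1 kcal/mol from the barrier at ωB97M-V/def2-TZVP, 41.8 kcal/mol: inside the allowance.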